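The first reactant, `COc1cc[n:1]cc1`, is a six-membered ring with one ring nitrogen. That nitrogen, N1, bears no substituent, and a methoxy group stands on the ring carbon para to it. The second reactant, `C/C=C/[CH2:8][Br:6]`, is a chain of four carbons with a trans carbon-carbon double bond. Its methylene carbon C8 bears Br6 and is joined directly to one end of that double bond, while a methyl group stands on the other end. The reaction as drawn is `COc1cc[n:1]cc1.C/C=C/[CH2:8][Br:6]>>C/C=C/[CH2:8][n+:1]1ccc(OC)cc1.[Br-:6]`. The new bond N1-C8 forms, and C8-Br6 breaks in the same step. Two neutral molecules enter, and a ring cation with its formal positive charge on N1 leaves beside a bromide anion.

As drawn, from left to right, this step is a Menshutkin-type alkylation of an azine at nitrogen by an alkyl halide.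

The forecaster reasoned that the methoxy group para to N1 would make the nitrogen a better nucleophile. It reasoned that the neighbouring double bond would ease attack at C8. The primary carbon should also be open to attack. Bromide should be a good leaving group, and breaking its weak bond to carbon should be inexpensive. The forecaster thought that the continuum would stabilize the ion pair well. It assumed that the separated ions would be stabilized to a limited degree. The forecaster expected a step exothermic but not dramatically so.

How high the saddle point stands depends on the point from which the count begins.

What follows is electronic energy at ωB97M-V/def2-TZVP on geometries from B3LYP-D3(BJ)/ma-def2-SVP (with p functions on hydrogen) in a conductor-like polarizable continuum model of acetonitrile wherever nothing else is named, with each barrier counted from the separated molecules; the geometries were optimised in that medium too.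

From the two molecules apart, the calculation finds a barrier in electronic energy above the separated molecules at ωB97M-V/def2-TZVP//B3LYP-D3(BJ)/ma-def2-SVP (with p functions on hydrogen) in a conductor-like polarizable continuum model of acetonitrile that comes to 11.7 kcal/mol. As for that climb, the blind forecast of 21.0 kcal/mol for the barrier in electronic energy above the separated molecules at ωB97M-V/def2-TZVP//B3LYP-D3(BJ)/ma-def2-SVP (with p functions on hydrogen) in a conductor-like polarizable continuum model of acetonitrile was 9.3 kcal/mol too high.

The two partners also form a complex at the reactant end of the path, and this minimum offers a second starting point. The same saddle point has a barrier in electronic energy above the complex of the two partners at ωB97M-V/def2-TZVP//B3LYP-D3(BJ)/ma-def2-SVP (with p functions on hydrogen) in a conductor-like polarizable continuum model of acetonitrile that comes to 13.5 kcal/mol. Counted from the complex of the two partners the barrier in electronic energy at B3LYP-D3(BJ)/ma-def2-SVP (with p functions on hydrogen) in a conductor-like polarizable continuum model of acetonitrile is 2.2 kcal/mol higher than counted from the separated molecules. Keep basis-set superposition in mind: with a double-zeta basis, partners that sit close use each other's basis functions, so the complex and the saddle point both come out a few kcal/mol too low relative to the separated molecules.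

The method applied to the structures is the other thing that varies here.

With the saddle point and the minima on both sides kept as optimised at B3LYP-D3(BJ)/ma-def2-SVP (with p functions on hydrogen), the barrier in electronic energy above the separated molecules in a conductor-like polarizable continuum model of acetonitrile comes to 4.8 kcal/mol at B3LYP-D3(BJ)/ma-def2-SVP (with p functions on hydrogen), 5.9 kcal/mol at B3LYP-D3(BJ)/def2-TZVP, 9.6 kcal/mol at PBE0-D3(BJ)/def2-TZVP and 11.7 kcal/mol at ωB97M-V/def2-TZVP.

What remains is where the step leads. The path ends with a reaction energy in electronic energy between the minima at the two ends of the path at ωB97M-V/def2-TZVP//B3LYP-D3(BJ)/ma-def2-SVP (with p functions on hydrogen) in a conductor-like polarizable continuum model of acetonitrile that comes to -23.9 kcal/mol. The same path has a reaction energy in electronic energy between the minima at the two ends of the path at B3LYP-D3(BJ)/ma-def2-SVP (with p functions on hydrogen) in a conductor-like polarizable continuum model of acetonitrile that comes to -27.2 kcal/mol. The separate molecules give a reaction energy in electronic energy between the separate, relaxed molecules of the two sides at ωB97M-V/def2-TZVP//B3LYP-D3(BJ)/ma-def2-SVP (with p functions on hydrogen) in a conductor-like polarizable continuum model of acetonitrile that comes to -20.4 kcal/mol. The blind forecast of -10.0 kcal/mol for the reaction energy in electronic energy between the separate, relaxed molecules of the two sides at ωB97M-V/def2-TZVP//B3LYP-D3(BJ)/ma-def2-SVP (with p functions on hydrogen) in a conductor-like polarizable continuum model of acetonitrile was 10.4 kcal/mol too high.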